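Question: how high is the barrier of this step, and how does that number depend on the kind of energy and on the point from which it is counted?

The step as drawn is `[CH2:8]=[NH+:9][CH2-:7].C[C:6]#[C:2]c1ccc(F)cc1>>C[C:6]1=[C:2](c2ccc(F)cc2)[CH2:7][NH:9][CH2:8]1`. C7 and C8 are unsubstituted carbon ends on either side of N9, which carries one hydrogen and a formal positive charge, while C7 carries a formal negative charge. On the alkyne, C6 bears a methyl group and C2 bears a fluorophenyl ring. C8-C6 and C7-C2 form, and the product is a ring of five atoms with a double bond between C6 and C2.

As drawn, from left to right, this step is a 1,3-dipolar cycloaddition of an azomethine ylide to an alkyne.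

The forecaster reasoned that a ylide with no stabilising substituent should be a very reactive partner. It reasoned that groups on both alkyne carbons and the cost of bending the alkyne should work against that. The forecaster expected a barrier above what the same ylide would show with an unsubstituted partner. It also reasoned that two strong carbon-carbon sigma bonds should more than repay one alkyne pi bond and the weak, charge-separated pi system of the ylide.

To put figures on the step, unless the sentence names something else, read every energy as electronic energy at ωB97M-V/def2-TZVP on geometries from B3LYP-D3(BJ)/def2-SVP in the gas phase and every barrier as measured from the separated molecules. The starting value is a barrier that comes to 3.2 kcal/mol in electronic energy above the separated molecules at ωB97M-V/def2-TZVP//B3LYP-D3(BJ)/def2-SVP in the gas phase. The blind forecast of 11.0 kcal/mol for the barrier in electronic energy above the separated molecules at ωB97M-V/def2-TZVP//B3LYP-D3(BJ)/def2-SVP in the gas phase came out 7.8 kcal/mol too high.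

Now the kinds of energy, one at a time. Zero-point energy brings a barrier that comes to 4.8 kcal/mol in electronic energy with zero-point energy above the separated molecules at ωB97M-V/def2-TZVP//B3LYP-D3(BJ)/def2-SVP in the gas phase. Enthalpy brings a barrier that comes to 4.1 kcal/mol in enthalpy above the separated molecules at ωB97M-V/def2-TZVP//B3LYP-D3(BJ)/def2-SVP in the gas phase.

The free energy of activation is the gap in Gibbs free energy between the saddle point and the starting point, the quantity that enters a rate constant. Its first form is a barrier that comes to 16.8 kcal/mol in free energy (harmonic, 1 atm) above the separated molecules at ωB97M-V/def2-TZVP//B3LYP-D3(BJ)/def2-SVP in the gas phase. The treatment of low modes gives a barrier that comes to 17.1 kcal/mol in free energy (low modes after Grimme, 1 atm) above the separated molecules at ωB97M-V/def2-TZVP//B3LYP-D3(BJ)/def2-SVP in the gas phase. The standard state comes next, with a barrier that comes to 14.9 kcal/mol in free energy (harmonic, 1 M) above the separated molecules at ωB97M-V/def2-TZVP//B3LYP-D3(BJ)/def2-SVP in the gas phase. Both changes at once yield a barrier that comes to 15.2 kcal/mol in free energy (low modes after Grimme, 1 M) above the separated molecules at ωB97M-V/def2-TZVP//B3LYP-D3(BJ)/def2-SVP in the gas phase.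

The complex that the two partners form offers a second starting point. From it the calculation finds a barrier that comes to 6.1 kcal/mol in electronic energy above the complex of the two partners at ωB97M-V/def2-TZVP//B3LYP-D3(BJ)/def2-SVP in the gas phase. The same zero in free energy carries a barrier that comes to 9.1 kcal/mol in free energy (low modes after Grimme, 1 M) above the complex of the two partners at ωB97M-V/def2-TZVP//B3LYP-D3(BJ)/def2-SVP in the gas phase. Counted from the complex of the two partners the barrier in electronic energy at B3LYP-D3(BJ)/def2-SVP in the gas phase is 3.9 kcal/mol higher than counted from the separated molecules. Keep basis-set superposition in mind: with a double-zeta basis, partners that sit close use each other's basis functions, so the complex and the saddle point both come out a few kcal/mol too low relative to the separated molecules.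

That leaves the place where the step ends. The path carries a -82.1 kcal/mol reaction energy in electronic energy between the minima at the two ends of the path at ωB97M-V/def2-TZVP//B3LYP-D3(BJ)/def2-SVP in the gas phase. The separated species show a -85.0 kcal/mol reaction energy in electronic energy between the separate, relaxed molecules of the two sides at ωB97M-V/def2-TZVP//B3LYP-D3(BJ)/def2-SVP in the gas phase. The blind forecast of -68.0 kcal/mol for the reaction energy in electronic energy between the separate, relaxed molecules of the two sides at ωB97M-V/def2-TZVP//B3LYP-D3(BJ)/def2-SVP in the gas phase came out 17.0 kcal/mol too high.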